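Consider the reaction as drawn, `[C@@](O)([CH:5]=[CH2:1])(C)C/C=C/C(C)(O)C.[C:6](c1ccc(cc1)F)#[N+:3][O-:2]>>c1([C:6]2=[N:3][O:2][C@@H:5]([C@](O)(C)C/C=C/C(C)(C)O)[CH2:1]2)ccc(cc1)F`. The groups on and next to the reacting atoms can be read off it directly. In the substrate, C1 is a methylene end and C5 carries one hydrogen. C5 is bonded to a carbon that bears a hydroxyl group, a methyl group and a methylene group, and that methylene group leads on to an internal alkene, capped by a carbon with a further hydroxyl group and two methyl groups. A hydroxyl group thus stands on the carbon next to C5, and C1 has only hydrogens and C5 as its neighbours. In the fluorophenyl nitrile oxide, C6 carries the fluorophenyl ring, with the fluorine opposite the point of attachment; N3 bears the formal positive charge and O2 the formal negative charge.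

Read left to right, the step is a cycloaddition of a nitrile oxide to a terminal alkene. C1-C6 and C5-O2 form. The product holds a five-membered ring with the fluorophenyl group on one of its carbons and the side chain on another. C1-C5 turns into a single bond, and C6-N3, drawn triple in the reactant, is drawn double in the product. N3-O2 is drawn single on both sides.

How close do the atoms of the new bonds stand at the transition state? The computed structure has C1-C6 measuring 2.20 Å and C5-O2 at 2.33 Å at the transition state. For comparison, the calculation shows C1-C6 at 1.50 Å at the end of the path and a C5-O2 distance of 1.45 Å at the path's product end. Here, Wiberg bond orders and charges were computed with GFN2-xTB. What do the new contacts amount to at that geometry, and what remains of the bonds inside each partner? The new contacts show a C1-C6 bond order of 0.24 at the saddle and a C5-O2 bond order of 0.16. Inside each partner's own skeleton, the calculation shows a C1-C5 bond order of 1.72, a C6-N3 bond order of 2.09 and an N3-O2 bond order of 1.36.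

Which partner gives up electrons at this geometry? The substrate has given up electron density at the transition state, and the fluorophenyl nitrile oxide has taken up electron density at the saddle point.

That leaves the energy: what is the barrier, and where does the step end?

OrbMol v2 (a neural network potential) gave both geometries and energies. The potential was trained to match ωB97M-V with def2-TZVPD. A small network taught on like steps at the potential's target DFT level corrected both geometries and energies. The scale is gas-phase electronic energy, from the separate molecules. The calculation yields a 10.0 kcal/mol barrier. For the overall step, it arrives at an energy change of -55.6 kcal/mol between the separate, relaxed molecules of both sides. A single starting conformer underlies the barrier. A hydrogen bond that is not drawn joins a hydroxyl hydrogen of the substrate to O2 at the start and at the transition state.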